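Which bonds change in this reaction, and how high is its barrier?

Take the drawing as it stands and read the groups off it: `CCC(=O)[C:1]1=[CH:9][CH2:3]N(C)[CH2:4]1>>CCC(=O)[c:1]1[cH:9][cH:3]n(C)[cH:4]1.[H][H]`.

The step drawn here, read from left to right, is a loss of dihydrogen from a five-membered ring (a 1,4-elimination across the ring).

The reactant, `CCC(=O)[C:1]1=[CH:9][CH2:3]N(C)[CH2:4]1`, has a ring of five atoms: one nitrogen and four carbons. The nitrogen carries a methyl group and stands between C3 and C4, the two carbons that each give up a hydrogen. Each of these two is a methylene carbon as drawn: C3 bears H3 and a second hydrogen, and C4 bears H4 and a second hydrogen. So the reacting hydrogens sit on the two ring neighbours of the nitrogen. Next to C3 lies C9, a ring carbon with one hydrogen of its own. Next to C4 lies C1, which bears no hydrogen and carries the side chain, a propanoyl group: a ketone carbonyl joined directly to C1, with an ethyl group on the carbonyl carbon. C1 and C9 share the one carbon-carbon double bond of the reactant ring, so the carbonyl group stands on one end of that double bond.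

Now the changes. Two bonds break, H3-C3 and C4-H4, and one forms, H3-H4, which joins the two hydrogens into the second product, `[H][H]`. No bond of the propanoyl group or of the methyl group is among those that change. In the other product, `CCC(=O)[c:1]1[cH:9][cH:3]n(C)[cH:4]1`, C3-C9 and C1-C4 gain double-bond character, and C9-C1, the double bond of the reactant, drops to a single bond. C3 and C4 now bear one hydrogen each, and the ring is a pyrrole with the methyl group on nitrogen and the propanoyl group on C1.

B3LYP-D3(BJ)/def2-SVP, gas phase, for energies, geometries and harmonic frequencies alike; in this class one molecule passes through the saddle point, and both barriers count from the reactant at its lowest located minimum. Zero-point energy is what a molecule's vibrations keep at absolute zero; a barrier takes in its change from starting point to saddle point. 44.7 kcal/mol in electronic energy, 40.2 kcal/mol with zero-point energy: a correction of -4.5 kcal/mol. 159 reactions counted for the class: a median correction of -4.6 kcal/mol, four in five between -5.1 kcal/mol and -4.5 kcal/mol. Taking 4.6 kcal/mol off the electronic barrier of each of these reactions gave the one with zero-point energy to within 0.5 kcal/mol in at least four cases in five: the margin to keep. Here: 44.7 kcal/mol less 4.6 kcal/mol leaves 40.1 kcal/mol, against 40.2 kcal/mol computed: 0.1 kcal/mol apart, inside the margin.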